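`CCC[Si:7](C)(C)[N:8](C)[C:4](C)=[O:2]`

Si7-O2 and Si7-N8 are the two bonds to look for in `CCC[Si:7](C)(C)[N:8](C)[C:4](C)=[O:2]>>CCC[Si:7](C)(C)[O:2]/[C:4](C)=[N:8]/C`. As drawn, from left to right, this step is a 1,3-shift of a silyl group from nitrogen to oxygen.

On the left stands `CCC[Si:7](C)(C)[N:8](C)[C:4](C)=[O:2]`, an amide whose nitrogen carries silicon. N8 has three partners: Si7, the carbonyl carbon C4 and a methyl group. C4 holds O2 as its double-bonded oxygen and a methyl group as its third partner, and O2 has C4 as its one neighbour. Si7 is bonded to four atoms: N8, two methyl carbons and the end carbon of a straight propyl chain.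

On the right stands `CCC[Si:7](C)(C)[O:2]/[C:4](C)=[N:8]/C`, a silyl imidate and an isomer of the amide, with no formal charge on either side. Si7-O2 is the new bond, and O2 now links Si7 to C4. Si7-N8 is gone, which leaves N8 with two partners, C4 and its methyl group. N8-C4 rises to a double bond, and C4-O2 drops to a single bond. As drawn, O2 and the methyl group on N8 lie on opposite sides of that double bond.

Electronic energies in the gas phase are used throughout; one set of geometries, optimised at B3LYP-D3(BJ)/def2-SVP, serves both levels; a reaction energy is the difference between the reactant and the product, each at its lowest located minimum. This step's reaction energy is 1.2 kcal/mol at B3LYP/def2-SVP and 4.8 kcal/mol at B3LYP-D3(BJ)/def2-SVP: a shift of +3.6 kcal/mol. Over 198 counted steps of this class, shifts run from +1.0 kcal/mol to +3.6 kcal/mol in eight cases of ten, with a median of +1.9 kcal/mol; among those counted, this step lies at the upper end of that span. Given a further step of the class, add 1.9 kcal/mol to the value at B3LYP/def2-SVP, and the result estimates that step's reaction energy at B3LYP-D3(BJ)/def2-SVP, usually to within 1.7 kcal/mol (how far that span reaches from its median); the margin tells how well the one level can stand in for the other in this class, not how accurate either is. On this step: 1.2 kcal/mol plus 1.9 kcal/mol gives 3.1 kcal/mol, against 4.8 kcal/mol at B3LYP-D3(BJ)/def2-SVP; the two values lie 1.7 kcal/mol apart, inside the margin.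

How often such an estimate holds was counted on some computed cases of the class; for further cases it may hold less often.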